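The reaction as drawn is `C1CCC(C2([S@@H+:1][SiH2-:3])CC2)C1>>C1CCC(C2([S:1][SiH3:3])CC2)C1`. At sulfur S1 of the reactant stand hydrogen H1, silicon Si3 and a ring carbon. That carbon belongs to a three-membered ring and also bears a cyclopentyl group. The step drawn here, read from left to right, is a shift of a hydrogen from sulfur to silicon in the Lewis adduct of a silylene with a single thiol molecule, the second half of the insertion into the S-H bond, computed in the gas phase. The reactant is a single molecule with formal charges of opposite sign on two bonded atoms: plus on S1 and minus on Si3. As drawn, S1 has three bonds, and the labelled structure gives it a defined configuration. Si3 in the reactant has its bond to S1 and two hydrogens, with a lone pair implied by its formal charge; H1 is not yet among its hydrogens. The product is also a single molecule, a neutral silyl sulfide built from the same atoms, and the two sides are isomers. On the product side, Si3-H1 is a new bond and S1-H1 is gone: one bond forms and one breaks. Si3 carries three hydrogens in the product, the former H1 being one of them. S1 has two bonds in the product and carries no configuration label. Both formal charges are gone from the product drawing. Throughout this class one molecule becomes another; each reaction energy is the difference between the reactant and the product, each at its lowest located minimum: what the product side has, less what the reactant side has; geometries, harmonic frequencies and energies are all computed at B3LYP-D3(BJ)/def2-SVP in the gas phase. This step's reaction energy is -42.7 kcal/mol in electronic energy and -41.8 kcal/mol with zero-point energy: a correction of +0.9 kcal/mol. Every vibration keeps some energy even at absolute zero, its zero-point energy, and the correction is the change of that energy; no molecule is gained or lost here, so the correction reflects stiffer or softer vibrations, not more or fewer of them. Across all classes, over 17,607 computed steps in which one molecule becomes another (none larger than 26 non-hydrogen atoms), 0.0 kcal/mol is the median correction, and from -0.9 kcal/mol to +1.9 kcal/mol lie four in five; without a class to go by, the rule by the count of molecules gives the estimate: the electronic reaction energy itself, with a margin of 1.9 kcal/mol. In this one class 141 steps are counted: median correction +0.8 kcal/mol, four fifths of them between +0.7 kcal/mol and +1.0 kcal/mol; this step lies inside that range. For a further step of the class: add 0.8 kcal/mol to its electronic reaction energy to obtain the one with zero-point energy; margin 0.2 kcal/mol, that range's farthest reach from its median, which covers at least four in five of the counted steps; the margins told here describe the correction's spread, not the reaction energy's accuracy. Here the rule by the count of molecules leaves -42.7 kcal/mol as it stands, and the calculation gives -41.8 kcal/mol: a gap of 0.9 kcal/mol, inside that rule's margin of 1.9 kcal/mol. With the class known, -42.7 kcal/mol plus 0.8 kcal/mol comes to -41.9 kcal/mol, which leaves 0.1 kcal/mol to the computed -41.8 kcal/mol, inside the class's margin of 0.2 kcal/mol; on this step the class's rule is the closer of the two.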